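The bonds to make in `Br[c:1]1o[cH:5][cH:3][cH:4]1.C1CC1[CH:9]=[O:8]>>Br[C@:1]12O[C@H:5]([CH:3]=[CH:4]1)[O:8][C@H:9]2C1CC1` are C1-C9 and C5-O8, and no two atoms bonded on the left come apart on the right. As drawn, from left to right, this step is a hetero-Diels-Alder reaction of a diene with a heterodienophile. The left side holds two molecules. The diene is a furan, a five-membered ring of four carbons and one oxygen. Its C1 bears a bromine and its C5 a hydrogen, and both carbons are bonded to the ring oxygen. The heterodienophile is cyclopropanecarbaldehyde: C9 is the aldehyde carbon, with a hydrogen and the cyclopropyl group on it, and O8 is its oxygen. C9-O8 drops to a single bond. C1-C4 and C3-C5 each drop to a single bond, and C4-C3 rises to a double bond. The right side is one molecule: a six-membered ring with the old furan oxygen as a bridge across it. C1 in the product carries the bromine and no hydrogen, while C5 and C9 each carry one hydrogen. The product is drawn with fixed stereochemistry at C1, C5 and C9. A reaction energy is the difference between the separate, relaxed molecules of the two sides; the energies are electronic, in the gas phase; the geometries come from B3LYP-D3(BJ)/def2-SVP and stay the same at both levels. At B3LYP-D3(BJ)/def2-SVP this step's reaction energy is 6.5 kcal/mol; at B3LYP-D3(BJ)/def2-TZVP it is 11.2 kcal/mol: the reaction energy shifts by +4.7 kcal/mol. Over 648 counted steps of this class, the same change of level shifts the reaction energy by +6.6 kcal/mol in the median, by +4.2 kcal/mol to +7.8 kcal/mol in eight of ten; this step, one of those counted, lies inside that span. On a further step of the class, the reaction energy at B3LYP-D3(BJ)/def2-TZVP is estimated as the one at B3LYP-D3(BJ)/def2-SVP plus 6.6 kcal/mol; 2.4 kcal/mol is the margin, that span's farthest reach from its median; the margin is on the shift between the two levels alone, not on how accurate either level is. This step by the rule: 6.5 kcal/mol plus 6.6 kcal/mol comes to 13.1 kcal/mol, where B3LYP-D3(BJ)/def2-TZVP gives 11.2 kcal/mol; the difference, 1.9 kcal/mol, is inside the margin. On the same geometries the more reliable ωB97M-V/def2-TZVP gives this step a reaction energy of +1.9 kcal/mol.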